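`CS[C:5](=[S:1])[O:7][CH2:8][CH:3]1CCCC1`

What bonds change when this sulfur-bearing ester comes apart, and how high is its barrier?

Begin with the ring of six reacting atoms at the saddle point, H3, S1, C5, O7, C8 and C3, and with the step as drawn: `CS[C:5](=[S:1])[O:7][CH2:8][CH:3]1CCCC1>>CS[C:5]([SH:1])=[O:7].C1CC[C:3](=[CH2:8])C1`.

The step drawn here, read from left to right, is a Chugaev elimination.

Take the reactant on its own, `CS[C:5](=[S:1])[O:7][CH2:8][CH:3]1CCCC1`. Its central carbon, C5, carries three groups: S1 by a double bond, O7 by a single bond, and a second sulfur by a single bond. That second sulfur bears a methyl group, and it keeps both of its bonds through the step. O7 is joined on its far side to the methylene carbon C8, and C8 is joined to C3. C3 belongs to a saturated ring of five carbons, and it bears one hydrogen, H3. The four remaining ring carbons are plain methylene groups, and the ring stays whole as drawn. C8 keeps its two hydrogens.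

Now the bonds. One bond forms: H3-S1 forms. Two bonds break: H3-C3 breaks, and C8-O7 breaks. Three further bonds change their order: C3-C8 rises to a double bond, O7-C5 rises to a double bond, and C5-S1 drops to a single bond. With C8-O7 gone, the one molecule has become two. What is new in `CS[C:5](=[O:7])[SH:1]` is a carbon-oxygen double bond on C5, with a sulfur-hydrogen group beside it. What is new in `[CH2:8]=[C:3]1CCCC1` is a carbon-carbon double bond from the ring of five to C8.

Counted from the reactant at its lowest located minimum; in this class one molecule passes through the saddle point; all at B3LYP-D3(BJ)/def2-SVP in the gas phase, the geometries and harmonic frequencies too.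

The energy that vibrations keep at absolute zero, the zero-point energy, differs between starting point and saddle point: that difference is added.

37.6 kcal/mol in electronic energy, 33.4 kcal/mol with zero-point energy: a correction of -4.2 kcal/mol.

In the 109 reactions counted for this class the median correction is -4.5 kcal/mol, four in five from -5.2 kcal/mol to -3.6 kcal/mol.

Among these reactions a correction of -4.5 kcal/mol brought the electronic barrier to the one with zero-point energy, within a margin of 0.9 kcal/mol, in at least four cases in five.

What the median correction gives here, 33.1 kcal/mol, misses the computed 33.4 kcal/mol by 0.3 kcal/mol: inside the margin.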